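`CC(C)/[CH:2]=[S+:4]/[O-:9].Fc1ccc([C:5]#[CH:8])cc1`

An isopropyl group and a hydrogen sit on C2, a para-fluorophenyl group on C5 and a hydrogen on C8, in the reaction as drawn: `CC(C)/[CH:2]=[S+:4]/[O-:9].Fc1ccc([C:5]#[CH:8])cc1>>CC(C)[C@@H:2]1[S:4][O:9][CH:8]=[C:5]1c1ccc(F)cc1`. As drawn, from left to right, this step is a 1,3-dipolar cycloaddition of a sulfine (a thiocarbonyl oxide) to an alkyne. This sulfine has two forms, and this step starts from the one with the larger group on carbon across from the oxygen; its barrier and reaction energy count from that form alone.

What is each molecule? The sulfine holds a chain of three atoms, C2, S4 and O9. C2 is doubly bonded to S4, which carries a formal positive charge, and O9, singly bonded to S4, carries a formal negative charge. The other molecule is a terminal alkyne, with a triple bond between C5 and C8.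

Which bonds are new in the product? Two bonds form. C2-C5 links the sulfine carbon to the alkyne carbon that holds the aryl ring. O9-C8 links the sulfine oxygen to the terminal alkyne carbon.

Which drawn bonds lose order? C2-S4 drops to a single bond. C5-C8, a triple bond in the alkyne, is a double bond in the product.

What does the product look like? It is a neutral five-membered ring that runs from C2 through S4, O9 and C8 to C5, with no formal charge on sulfur or oxygen. C2 is a stereocentre in the product, drawn with one configuration.

One level serves throughout, B3LYP-D3(BJ)/def2-SVP, and the energies are electronic; the zero of every barrier is the separated molecules; every structure stays as optimised in the gas phase; a solvent model changes the energy alone. In the gas phase this step's barrier is 10.3 kcal/mol; in a conductor-like polarizable continuum model of acetonitrile it is 13.7 kcal/mol, and the shift is +3.4 kcal/mol. With 695 steps of this class counted, the shift of the barrier has +3.1 kcal/mol as its median and +1.5 kcal/mol to +4.2 kcal/mol as the span of eight in ten; this step belongs to those counted and lies within that span. For a further step that belongs to this class, add 3.1 kcal/mol to the value in the gas phase, and the result estimates that step's barrier in the conductor-like model of acetonitrile, in most cases within 1.6 kcal/mol, the span's greatest distance from the median; the margin is on the shift alone, not on how true the continuum model is; more than half of the median shift is margin here (1.6 kcal/mol of 3.1 kcal/mol): the direction carries to a further step, the size much less so. This step's barrier by the rule is 10.3 kcal/mol plus 3.1 kcal/mol, which is 13.4 kcal/mol; in the conductor-like model of acetonitrile the calculation finds 13.7 kcal/mol, and that leaves 0.3 kcal/mol, inside the margin; the barrier in the gas phase, left as it is, lies 3.4 kcal/mol from the value computed in the conductor-like model of acetonitrile.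

How often such an estimate holds was counted on some computed cases of the class; for further cases it may hold less often.

A basis as small as def2-SVP describes oxidised sulfur poorly. With the geometries unchanged, a better level, ωB97M-V/def2-TZVP, gives this step a gas-phase barrier of 21.7 kcal/mol.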